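Start with the organic partner, a furan ring whose oxygen has an aldehyde group on one neighbouring carbon and a naphthyl group on the other; the naphthyl group is bound through a ring carbon beside the fusion of its two rings. Here is this aldehyde with its iridium complex, the whole step in one drawing: `c1ccc2c(-c3ccc([CH:4]=[O:3])o3)cccc2c1.[IrH+:1]<-1<-2<-3<-45(<-[NH:5](C)CC[O:7]5)<-[c]5(C)[c]4(C)[c]3(C)[c]1(C)[c-]25C>>c1ccc2c(-c3ccc([CH2:4][OH:3])o3)cccc2c1.[Ir+:1]1<-2<-3<-4<-5(<-[c]6([c-]2(C)[c]3(C)[c]4([c]65C)C)C)[O:7]CC[N:5]1C`

The change drawn is a transfer of two hydrogens, one from iridium and one from nitrogen, to a carbonyl group. How do you read the drawing? An arrow marks a ligand atom that lends electrons to the metal, and arrows from neighbouring carbons stand together for one side-on hold. The origin of both geometries and energies is OrbMol v2 (a neural network potential). What sits on the metal? At the start Ir1 holds pentamethylcyclopentadienyl and an amino alkoxide. Look at that second group: N5 carries a methyl group, and a chain of two carbons ties it to O7. And the overall charge? The charges drawn on the metal and on its ring cancel, and the complex is neutral. Which atoms move? As drawn, C4-H1 and O3-H5 form while Ir1-H1 and N5-H5 break. Note that O3 and C4 make up the aldehyde group of your partner. At the start and at the end the two drawn molecules make up one complex. This is a single step of the cycle, from a complex treated as formed.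

The drawing gives you bonds, and it leaves questions open. How long is each bond at the three points? In the reactant form Ir1-H1 is 1.59 Å, at the transition state 1.94 Å, and N5-H5 runs from 1.02 Å in the reactant form to 1.14 Å at the saddle point. At the saddle point C4-H1 is 1.20 Å, in the product form 1.10 Å, and in the product form O3-H5 measures 0.98 Å. Where do H5 and H1 stand at the top of the climb? At the transition state the hydride lies nearer to carbon than to the metal but still bridges both, and the proton is on the move. No length is given for O3-H5 at the saddle point, where the method is less certain. At the transition state the angle N5-H5-O3 comes to 169°. What happens to the atoms that stay in place? At the transition state O3-C4 stands at 1.32 Å; it is 1.22 Å in the reactant form and 1.41 Å in the product form. At the saddle point Ir1-N5 measures 2.11 Å; it is 2.16 Å in the reactant form and 1.96 Å in the product form. Ir1-O7 comes to 2.00 Å at the saddle point, against 2.08 Å in the reactant form and 1.97 Å in the product form.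

How tall is the climb? OrbMol v2 aims to copy ωB97M-V/def2-TZVPD, and a small network trained at that level on like steps corrected its electronic energies. The electronic energies include no zero-point energy, and a hydrogen moves in this step. Energies are gas-phase electronic energy, counted from the first minimum. The path passes through a saddle point 13.6 kcal/mol above the start. The barrier starts from a single conformer and arrangement of the partners, and a lower one may exist. Where does the path end? The second minimum sits 6.6 kcal/mol below the first, and from there you face a barrier of 20.2 kcal/mol for the way back.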